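Start with what sits on the reacting atoms in `C[C:10](=[O:3])[C:7](C(F)F)=[C:4]=[O:1].CS(=O)(=O)/[N:8]=[CH:9]/C>>CS(=O)(=O)[N:8]1[C:4](=[O:1])[C:7](C(F)F)=[C:10](C)[O:3][C@@H:9]1C`. In the ketene, C4 is double-bonded to O1 and to C7. C7 also carries a difluoromethyl group and an acetyl group, whose carbonyl is C10 and O3, and C10 bears a methyl group. In the imine, N8 carries the methylsulfonyl group, while C9 carries a methyl group and one hydrogen.

As drawn, from left to right, this step is a [4+2] cycloaddition of an alpha-oxoketene with an imine to a 2,3-dihydro-1,3-oxazin-4-one.

Two bonds form, O3-C9 and C4-N8. C10-C7 rises to a double bond, and C7-C4, O3-C10 and C9-N8 each drop to a single bond. The product, `CC1=C(C(F)F)C(=O)N(S(C)(=O)=O)[C@@H](C)O1`, holds a six-membered ring.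

The forecaster reasoned that C4 should be strongly electrophilic. It reasoned that the difluoromethyl group on C7 would make C4 more eager still for a nucleophile. The forecaster pictured the lone pair on N8 reaching C4 at a small geometric cost. The forecaster argued that the sulfonyl group would make C9 more open to attack by O3. The forecaster concluded that these features should keep the electronic barrier low. For the overall step, the loss of the cumulated double bond should bring a large stabilization. The forecaster thought the lost imine pi bond would offset part of that. The step was expected to run strongly downhill.

Now to the numbers. Unless something else is named, an energy here is an electronic energy at ωB97M-V/def2-TZVP on geometries from B3LYP-D3(BJ)/def2-SVP in the gas phase, and a barrier is counted from the separated molecules. For this saddle point the calculation gives a barrier of 3.8 kcal/mol in electronic energy above the separated molecules at ωB97M-V/def2-TZVP//B3LYP-D3(BJ)/def2-SVP in the gas phase. The blind forecast of 10.0 kcal/mol for the barrier in electronic energy above the separated molecules at ωB97M-V/def2-TZVP//B3LYP-D3(BJ)/def2-SVP in the gas phase lies 6.2 kcal/mol over the calculated value.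

That figure is the bare electronic one, and a chemist will want to know what the other kinds of energy make of it. Zero-point energy is the energy of vibration that a molecule keeps even in its lowest state. Including it brings a barrier of 5.0 kcal/mol in electronic energy with zero-point energy above the separated molecules at ωB97M-V/def2-TZVP//B3LYP-D3(BJ)/def2-SVP in the gas phase. Enthalpy comes next, with a barrier of 4.5 kcal/mol in enthalpy above the separated molecules at ωB97M-V/def2-TZVP//B3LYP-D3(BJ)/def2-SVP in the gas phase. The free energy step shows a barrier of 20.4 kcal/mol in free energy (harmonic, 1 atm) above the separated molecules at ωB97M-V/def2-TZVP//B3LYP-D3(BJ)/def2-SVP in the gas phase. The low modes get their own treatment in a barrier of 20.2 kcal/mol in free energy (low modes after Grimme, 1 atm) above the separated molecules at ωB97M-V/def2-TZVP//B3LYP-D3(BJ)/def2-SVP in the gas phase. Changing the standard state as well leaves a barrier of 18.3 kcal/mol in free energy (low modes after Grimme, 1 M) above the separated molecules at ωB97M-V/def2-TZVP//B3LYP-D3(BJ)/def2-SVP in the gas phase.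

All of these count from the separated molecules. The other place to start is the complex of the two partners, the minimum at the reactant end of the path. From there the climb is a barrier of 12.5 kcal/mol in electronic energy above the complex of the two partners at ωB97M-V/def2-TZVP//B3LYP-D3(BJ)/def2-SVP in the gas phase. The same saddle point also shows a barrier of 13.5 kcal/mol in free energy (low modes after Grimme, 1 M) above the complex of the two partners at ωB97M-V/def2-TZVP//B3LYP-D3(BJ)/def2-SVP in the gas phase. The two zeros can also be set side by side. Counted from the complex of the two partners the barrier in electronic energy at B3LYP-D3(BJ)/def2-SVP in the gas phase is 12.2 kcal/mol higher than counted from the separated molecules. One caution: in a basis of this size each partner borrows the other's basis functions once the two are close, which lowers the complex and the transition state by a few kcal/mol against the separated molecules (basis-set superposition).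

What remains is where the step leads. The calculation finds a reaction energy in electronic energy between the separate, relaxed molecules of the two sides at ωB97M-V/def2-TZVP//B3LYP-D3(BJ)/def2-SVP in the gas phase that comes to -36.0 kcal/mol. The blind forecast of -34.0 kcal/mol for the reaction energy in electronic energy between the separate, relaxed molecules of the two sides at ωB97M-V/def2-TZVP//B3LYP-D3(BJ)/def2-SVP in the gas phase lies 2.0 kcal/mol over the calculated value and counts as a hit. The path shows a reaction energy in electronic energy between the minima at the two ends of the path at ωB97M-V/def2-TZVP//B3LYP-D3(BJ)/def2-SVP in the gas phase that comes to -27.1 kcal/mol. The same path also shows a reaction energy in electronic energy between the minima at the two ends of the path at B3LYP-D3(BJ)/def2-SVP in the gas phase that comes to -29.5 kcal/mol.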